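`Cl[C:9]1=[CH:3][CH:6]=[CH:4]C1.O=C1C=C(F)C(=O)[CH:7]=[CH:8]1`

Six carbon atoms make up the ring in which the bonds change at the saddle point: C9, C3, C6 and C4 of the chlorinated cyclopentadiene `ClC1=CC=CC1`, and C7 and C8 of the fluorinated quinone `O=C1C=CC(=O)C(F)=C1`. With labels the step is `Cl[C:9]1=[CH:3][CH:6]=[CH:4]C1.O=C1C=C(F)C(=O)[CH:7]=[CH:8]1>>O=C1C=C(F)C(=O)[C@H:7]2[C@H:4]3C[C@:9](Cl)([CH:3]=[CH:6]3)[C@@H:8]12`. Two bonds form, C9-C8 and C4-C7. Within the diene, C9-C3 drops to a single bond and C6-C4 drops to a single bond, while C3-C6 rises to a double bond. In the quinone, C8-C7 drops to a single bond. C9 carries the chlorine atom. C7 and C8 belong to the unsubstituted side of the quinone, and the carbon-carbon double bond that bears fluorine takes no part. The product `O=C1C(F)=CC(=O)[C@H]2[C@@H]1[C@@H]1C=C[C@@]2(Cl)C1` is a bicyclic frame fused to the six-membered dione ring, and the saddle point located is the exo one.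

The saddle point and the minima on both sides of it were optimised at B3LYP-D3(BJ)/def2-SVP in the gas phase. The two further levels considered in this case enter as single points on those structures. This leaves open several questions that the structures alone cannot answer. How high is the barrier at the level of the geometries? What does each of the two further levels make of it? How far, and in which direction, does each differ from the level of the geometries?

A convention is needed before any energy is quoted: what follows is electronic energy at B3LYP-D3(BJ)/def2-SVP in the gas phase wherever nothing else is named, with each barrier counted from the separated molecules. For this exo approach, the barrier in electronic energy above the separated molecules in the gas phase, always with the saddle point and the minima on both sides as optimised at B3LYP-D3(BJ)/def2-SVP, comes to 6.2 kcal/mol at B3LYP-D3(BJ)/def2-SVP, 10.8 kcal/mol at B3LYP-D3(BJ)/def2-TZVP and 9.6 kcal/mol at M06-2X/6-311+G(d,p).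

The reaction energies form a separate matter. The optimisation level yields a reaction energy in electronic energy between the separate, relaxed molecules of the two sides at B3LYP-D3(BJ)/def2-SVP in the gas phase that comes to -23.2 kcal/mol. The same functional with the second basis set returns a reaction energy in electronic energy between the separate, relaxed molecules of the two sides at B3LYP-D3(BJ)/def2-TZVP//B3LYP-D3(BJ)/def2-SVP in the gas phase that comes to -16.0 kcal/mol. The third level has a reaction energy in electronic energy between the separate, relaxed molecules of the two sides at M06-2X/6-311+G(d,p)//B3LYP-D3(BJ)/def2-SVP in the gas phase that comes to -26.8 kcal/mol.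

There remain the differences in the barrier against the level of the geometries, taken in the same order. For the second level, in electronic energy in the gas phase, the change from B3LYP-D3(BJ)/def2-SVP to B3LYP-D3(BJ)/def2-TZVP//B3LYP-D3(BJ)/def2-SVP raises the barrier, counted from the separated molecules, by 4.5 kcal/mol. For the third level, in electronic energy in the gas phase, the change from B3LYP-D3(BJ)/def2-SVP to M06-2X/6-311+G(d,p)//B3LYP-D3(BJ)/def2-SVP raises the barrier, counted from the separated molecules, by 3.3 kcal/mol.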